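`c1coc([C@H:4]([C:5]#[CH:3])[O:6][CH:7]=[CH2:1])n1`

Let us draw the ring of atoms in which the bonds change: C1, C3, C5, C4, O6, C7, and back to C1. At the saddle point these six reacting atoms close a ring. The starting material is `c1coc([C@H:4]([C:5]#[CH:3])[O:6][CH:7]=[CH2:1])n1`. Here C4 carries the oxazole, the alkyne carbon C5 and the ether oxygen O6, and O6 carries the vinyl group made of C7 and C1.

Now we read the changes off the drawing. C1-C3 forms between the vinyl terminus and the alkyne terminus. O6-C4 breaks. C7-O6 rises to a double bond, which gives the aldehyde. C4-C5 rises to a double bond. C1-C7 drops to a single bond. C5-C3 goes from triple to double, and with C4-C5 it makes up the allene of `c1coc([CH:4]=[C:5]=[CH:3][CH2:1][CH:7]=[O:6])n1`.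

How high is the saddle point above the reactant, and how does that number depend on the level at which we evaluate it? We need a convention before any energy goes on the board: what follows is electronic energy at B3LYP-D3(BJ)/def2-SVP in the gas phase wherever nothing else is named, with each barrier counted from the reactant at its lowest located minimum. To begin, we write down a barrier in electronic energy above the reactant at its lowest located minimum at B3LYP-D3(BJ)/def2-SVP in the gas phase that comes to 23.7 kcal/mol. For the two sides of the arrow the calculation finds a -31.4 kcal/mol reaction energy in electronic energy between the separate, relaxed molecules of the two sides at B3LYP-D3(BJ)/def2-SVP in the gas phase.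

What do the other levels give as single points? We take them one name after another, and our opening entry is a barrier in electronic energy above the reactant at its lowest located minimum at B3LYP-D3(BJ)/6-31G(d)//B3LYP-D3(BJ)/def2-SVP in the gas phase that comes to 21.6 kcal/mol. Against the starting value, in electronic energy in the gas phase, the change from B3LYP-D3(BJ)/def2-SVP to B3LYP-D3(BJ)/6-31G(d)//B3LYP-D3(BJ)/def2-SVP lowers the barrier, counted from the reactant at its lowest located minimum, by 2.1 kcal/mol.

Next on the board is a pair of levels that share their opening name. We write the two lines one under the other. For one of the pair, in electronic energy in the gas phase, the change from B3LYP-D3(BJ)/def2-SVP to PBE0-D3(BJ)/def2-SVP//B3LYP-D3(BJ)/def2-SVP raises the barrier, counted from the reactant at its lowest located minimum, by 3.0 kcal/mol. For its partner, in electronic energy in the gas phase, the change from B3LYP-D3(BJ)/def2-SVP to PBE0-D3(BJ)/def2-TZVP//B3LYP-D3(BJ)/def2-SVP raises the barrier, counted from the reactant at its lowest located minimum, by 1.8 kcal/mol.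

That leaves one more pair for the bottom of the board. One of them yields a barrier in electronic energy above the reactant at its lowest located minimum at M06-2X/6-311+G(d,p)//B3LYP-D3(BJ)/def2-SVP in the gas phase that comes to 31.1 kcal/mol, and for it in electronic energy in the gas phase, the change from B3LYP-D3(BJ)/def2-SVP to M06-2X/6-311+G(d,p)//B3LYP-D3(BJ)/def2-SVP raises the barrier, counted from the reactant at its lowest located minimum, by 7.4 kcal/mol. The reaction energy there is computed as a -26.1 kcal/mol reaction energy in electronic energy between the separate, relaxed molecules of the two sides at M06-2X/6-311+G(d,p)//B3LYP-D3(BJ)/def2-SVP in the gas phase. The other returns a barrier in electronic energy above the reactant at its lowest located minimum at M06-2X/def2-TZVP//B3LYP-D3(BJ)/def2-SVP in the gas phase that comes to 31.9 kcal/mol. Beside the number we began with, in electronic energy in the gas phase, the change from B3LYP-D3(BJ)/def2-SVP to M06-2X/def2-TZVP//B3LYP-D3(BJ)/def2-SVP raises the barrier, counted from the reactant at its lowest located minimum, by 8.2 kcal/mol.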